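Which bonds change in `COC(=O)[C@@H]1[C@@H](N(C)C)[C@H:3]2[CH:9]=[CH:4][C@@H:8]1[N:1]=[N:7]2>>COC(=O)[C@@H]1[C@@H](N(C)C)[CH:3]=[CH:9][CH:4]=[CH:8]1.[N:1]#[N:7]`, and what does its barrier come to in two kinds of calculation?

The step drawn here, read from left to right, is a retro-Diels-Alder loss of dinitrogen from the bicyclic adduct of an azine and an alkene.

C8-N1 and N7-C3 are the two bonds that break; the remaining changes are changes of bond order. The reactant `COC(=O)[C@@H]1[C@@H](N(C)C)[C@H:3]2[CH:9]=[CH:4][C@@H:8]1[N:1]=[N:7]2` is bicyclic, its rings are six-membered, and C3 and C8 are its bridgeheads, each carrying one hydrogen. Three bridges of two atoms run between these carbons. One is N1-N7, a nitrogen-nitrogen double bond, with N7 on C3 and N1 on C8. Another is C9-C4, a carbon-carbon double bond, with C9 on C3 and C4 on C8. The remaining bridge is a saturated pair of ring carbons: the one on C3 bears a dimethylamino group and a hydrogen, and the one on C8 bears a methyl ester group and a hydrogen. With C8-N1 and N7-C3 gone, the two nitrogens leave as dinitrogen, `[N:1]#[N:7]`, in which N1-N7 is a triple bond. What remains is the six-membered carbon ring of the cyclohexadiene `COC(=O)[C@H]1[CH:8]=[CH:4][CH:9]=[CH:3][C@@H]1N(C)C`. In it C3-C9 rises to a double bond, C8-C4 rises to a double bond and C9-C4 drops to a single bond, while C3 and C8 each bear one hydrogen and stand in the ring between two carbons.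

Geometries from B3LYP-D3(BJ)/def2-SVP; on them electronic energies in the gas phase, barriers from the reactant at its lowest located minimum. From B3LYP-D3(BJ)/def2-SVP to ωB97M-V/def2-TZVP this step's barrier goes from 6.4 kcal/mol to 9.3 kcal/mol: by +2.9 kcal/mol. The 376 steps of its class computed alike show +3.3 kcal/mol in the median for that change, eight of ten between +2.8 kcal/mol and +3.8 kcal/mol: this step lies inside that span. The barrier at ωB97M-V/def2-TZVP of a next step computed alike is estimated by its barrier at B3LYP-D3(BJ)/def2-SVP with the class's median added, give or take 0.5 kcal/mol: eight of ten or more of the counted steps lay inside. Left as it stands, this step's 6.4 kcal/mol at B3LYP-D3(BJ)/def2-SVP lies 2.9 kcal/mol from its barrier at ωB97M-V/def2-TZVP; with the median added the sum reads 9.7 kcal/mol and misses by 0.4 kcal/mol: within the allowance. The 376 steps counted include this step.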